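Which carbon of the triple bond ends up carrying the sulfur when these two molecules react?

Let us take that slowly and begin with what both routes share. They start from the same pair of structures, `CCOC(=O)C[C:6]#[CH:9]` and `C[S:4][OH:7]`. Look at the labels. C6 and C9 are the two carbons of the triple bond: C6 carries the chain that leads to the ester group, and C9 is the terminal carbon with its own hydrogen. In the other molecule, S4 bears a methyl group and is bonded to O7, and O7 carries H7.

What differs is where sulfur and hydrogen land. One route is drawn as `CCOC(=O)C[C:6]#[CH:9].C[S:4][OH:7]>>CCOC(=O)C[C:6](=[CH2:9])[S@:4](C)=[O:7]`. Here C6-S4 forms, C9-H7 forms and O7-H7 breaks. I will call this the sulfur-on-C6 path. The other route is drawn as `CCOC(=O)C[C:6]#[CH:9].C[S:4][OH:7]>>CCOC(=O)C/[CH:6]=[CH:9]/[S@:4](C)=[O:7]`. Here C9-S4 forms, C6-H7 forms and O7-H7 breaks. This is the sulfur-on-C9 path. The two carbons swap roles, O7 stays on S4 in both products, with S4-O7 rising from a single to a double bond, and the triple bond ends up as a double bond.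

Two things are open. How high is the barrier on each path, counted from the shared starting pair? And what differs between the two transition states?

We need one convention for the bonds: by bond order is meant the Wiberg bond order in the IAO basis, by charge the IAO charge, at B3LYP-D3(BJ)/def2-SVP. How far have the new bonds come on the sulfur-on-C6 path? C6-S4 has made 45% of its change in bond order at the transition state of the sulfur at more substituted carbon path, and C9-H7 has made 35% of its change in bond order. Now the same question for the sulfur-on-C9 path. C9-S4 has made 48% of its change in bond order at the transition state of the sulfur at less substituted carbon path, and C6-H7 has made 38% of its change in bond order.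

With both saddle points in view, we can turn to their energies. Unless something else is named, barriers are counted from the separated molecules and given in electronic energy, in the gas phase, at ωB97M-V/def2-TZVP//B3LYP-D3(BJ)/def2-SVP. Setting the two paths side by side, going from the sulfur at more substituted carbon path to the sulfur at less substituted carbon path raises the barrier in electronic energy above the separated molecules at ωB97M-V/def2-TZVP//B3LYP-D3(BJ)/def2-SVP in the gas phase by 4.1 kcal/mol, from 10.5 kcal/mol to 14.6 kcal/mol. The sulfur at more substituted carbon path is favoured over the sulfur at less substituted carbon path, of the paths computed.

Now look inside the two transition states, one question at a time. How is charge shared among the reacting atoms? Read each set of charges from the carbon taking H7, then the carbon taking S4, then S4 itself. The calculation finds a charge of -0.35 e on C9 at the transition state of the sulfur at more substituted carbon path, a charge of -0.03 e on C6 and a charge of 0.62 e on S4. The other saddle point shows a charge of -0.17 e on C6 at the transition state of the sulfur at less substituted carbon path, a charge of -0.22 e on C9 and a charge of 0.64 e on S4.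

Next, the moving hydrogen. How does H7 stand between the bond it leaves and the bond it makes? At the transition state of the sulfur at more substituted carbon path, O7-H7 and C9-H7 are about equally far along, and at the transition state of the sulfur at less substituted carbon path, O7-H7 and C6-H7 are about equally far along. The two paths are about the same in the share of its change in bond order that O7-H7 has made, the charge on O7 and the charge on H7, all at the transition state.

Two comparisons remain. What do the two products show? The reaction energy in electronic energy between the separate, relaxed molecules of the two sides at ωB97M-V/def2-TZVP//B3LYP-D3(BJ)/def2-SVP in the gas phase on the sulfur at more substituted carbon path, -33.4 kcal/mol, is lower than that on the sulfur at less substituted carbon path, -32.0 kcal/mol. And what do the barriers look like at the level of the geometries? The barrier in electronic energy above the separated molecules at B3LYP-D3(BJ)/def2-SVP in the gas phase on the sulfur at less substituted carbon path, 8.2 kcal/mol, is higher than that on the sulfur at more substituted carbon path, 3.8 kcal/mol.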